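What does it cost to hook these two molecules together at one new carbon-carbon bond? The reaction as drawn is `C(C)OC(=O)[CH:2]N1C=C(C(=O)N/N=C/c2c(cccc2)O)CC=C1.[CH2:8]=[CH:9]C(=O)OC>>C1=CN(C=C(C(N/N=C/c2c(cccc2)O)=O)C1)[C@H:2](C(OCC)=O)[CH2:8][CH:9]C(=O)OC`. What happens here is an attack of a carbon radical on an alkene with an acceptor group. The new bond is C2-C8, and C8-C9 drops to a single bond. In the substrate, C2 carries one hydrogen, the ethyl ester group and a ring nitrogen, and it is the carbon with the unpaired electron. That nitrogen belongs to a six-membered ring with two double bonds and a side chain that ends in a phenol ring. In the methyl acrylate, C8 is the methylene end of the alkene and C9 bears the methyl ester group. In the product, the unpaired electron sits on C9, beside that ester group.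

How close do C2 and C8 come at the transition state, and how much has the alkene bond stretched there? The saddle point shows a C2-C8 separation of 2.09 Å at the transition state and C8-C9 measuring 1.37 Å at the saddle point. On the reactant side, the alkene bond has C8-C9 at 1.33 Å in the path's first minimum. On the other side stand C8-C9 measuring 1.48 Å at the product end and C2-C8 measuring 1.55 Å at the path's end.

So how high is the climb? For the energies, the zero is the complex of the two partners, in gas-phase electronic energy. OrbMol v2 (a neural network potential) yielded geometries and energies. The climb comes out as a 9.6 kcal/mol barrier. And what of the product side? The step comes with a reaction energy that comes to -8.1 kcal/mol from start to end of the path. Just one starting arrangement and conformer of the partners was followed. The potential approximates ωB97M-V in def2-TZVPD.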